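Let us put up what the forecaster could see, and what not. It had the two drawn structures, the list of bonds that change, the method and the medium; it had no number from the calculation. The reactant is `C/[C:6]([NH:9][O:5][CH3:1])=[CH:3]/C` and the product is `C/[C:6](=[NH+:9]/[O-:5])[CH:3](C)[CH3:1]`. In the reactant the methyl carbon C1 hangs on O5, O5 on N9, N9 on C6, and C6 is doubly bonded to C3. In the product C1 is bonded to C3, and the drawing puts a formal positive charge on N9 and a formal negative charge on O5. Between the two drawings C1-O5 breaks and C1-C3 forms. The bond N9-C6 rises to a double bond, and C6-C3 drops to a single bond. The reacting atoms C1, O5, N9, C6 and C3 make a ring of five atoms at the transition state.

Now the reasoning from the drawings alone. The forecaster pictured the methyl group between O5 and C3 in a five-coordinate-like arrangement. It reasoned that a saturated carbon inside so small a ring could not be attacked from behind at a good angle, so the transfer should be costly. The forecaster judged the attacking carbon to be only a middling nucleophile, and it thought the oxygen would be a poor leaving group where nothing helps the emerging charge separation. The forecaster argued that the new carbon-carbon bond and the conjugated product should make the step energy-releasing, and it expected that to take something off the barrier. On geometry the forecaster reasoned that making and breaking at a transferring methyl group should go hand in hand, so both partial bonds were expected to be stretched and alike in length. It expected the forming bond to be slightly the longer, since the forecaster thought carbon-carbon bonds intrinsically longer than carbon-oxygen bonds. From that balance the forecaster concluded that the transition state would be central.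

We turn to the calculation, geometry before energy. The saddle point shows 2.15 Å for C1-O5 and 2.47 Å for C1-C3 at the transition state. A word on definitions: the bond orders are of Wiberg's kind, in the IAO basis and the charges are IAO charges, at B3LYP-D3(BJ)/def2-SVP on the data set's geometries. For the methyl carbon the calculation gives a C1-O5 bond order of 0.46 at the transition state and a C1-C3 bond order of 0.39. On how far each has come: C1-O5 has made 54% of its change in bond order, and C1-C3 has made 38% of its change in bond order. For the pair we write down that the two forming and breaking bonds have made 46% of their change in bond order on average. The backbone of the ring shows an N9-C6 bond order of 1.28 and a C6-C3 bond order of 1.46. The charges the calculation gives are a charge of -0.35 e on C1, a charge of -0.42 e on O5 and a charge of -0.16 e on C3.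

For the energies we need a convention: barriers are counted from the reactant as the data set optimised it on its own; unless something else is named they are given in electronic energy, in the gas phase, at B3LYP-D3/TZVP. The RGD1 data set reports no path followed from this saddle point at a DFT level; it assigned the saddle point to this reaction with a trained classifier; the energies, at B3LYP-D3/TZVP, are the set's own, and the bond orders and charges are ours, at B3LYP-D3(BJ)/def2-SVP on the set's geometries. The data set lists this step in the opposite direction: the side told here as the reactant is the one that it lists as the product, and the barrier told here is counted from the data set's own energies of the saddle point and of that side. For the methyl transfer the calculation gives a barrier in electronic energy at B3LYP-D3/TZVP in the gas phase (above the reactant as the data set optimised it on its own) that comes to 55.3 kcal/mol. Between the two sides it gives a -13.2 kcal/mol reaction energy in electronic energy at B3LYP-D3/TZVP in the gas phase (between the molecules of the two sides, each as the data set optimised it on its own). For the way back it gives a 68.5 kcal/mol reverse barrier in electronic energy at B3LYP-D3/TZVP in the gas phase (above the product as the data set optimised it on its own).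

Now we go down the board item by item. On the barrier: the blind forecast of 38.0 kcal/mol for the barrier in electronic energy at B3LYP-D3/TZVP in the gas phase (above the reactant as the data set optimised it on its own) was 17.3 kcal/mol too low. On the breaking bond: the blind forecast of 2.05 Å for C1-O5 at the transition state was 0.10 Å too short, which counts as a hit. On the forming bond: the forecast of 2.15 Å for C1-C3 was 0.32 Å too short. On the position of the saddle point: the blind forecast that the transition state would be central holds: the saddle point is central.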